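The case under discussion is drawn as `C1CNCCc2c1[c:7](nc(n2)Cc1ccccc1)[O-:5].[CH3:1][Br:6]>>[c:7]1(nc(Cc2ccccc2)nc2CCNCCc21)[O:5][CH3:1].[Br-:6]`. In the substrate, O5 bears the formal negative charge and sits on C7, a ring carbon bonded to a ring nitrogen and to a fusion carbon. That aromatic ring has six atoms, two of them nitrogens, and the carbon between the two nitrogens carries a benzyl group. A seven-membered ring with one nitrogen is fused to it. In the bromomethane, C1 bears three hydrogens and Br6, and no other carbon. Across the drawn reaction, O5-C1 forms and C1-Br6 breaks, and Br6 appears as bromide among the products. The change drawn is an SN2 attack on an alkyl halide by an aryloxide.

The drawing leaves several matters open. How far apart are O5 and C1 in the transition structure, and how far apart are C1 and Br6? What bond orders do those two distances carry? For reference, the computation finds a C1-Br6 distance of 1.96 Å in the path's first minimum and O5-C1 measuring 1.45 Å at the path's end. The transition state has O5-C1 at 2.03 Å and C1-Br6 at 2.38 Å at the saddle point.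

For the bonding, the charges and the Wiberg bond orders were computed with GFN2-xTB. The optimised saddle point carries an O5-C1 bond order of 0.33 at the saddle and a C1-Br6 bond order of 0.57. O5-C7 is drawn as a single bond on both sides of the reaction, so the drawing says nothing further about it. What bond order does it have in this structure? The same structure has an O5-C7 bond order of 1.39.

Which partner gives electrons? In the calculation, the substrate has given up charge at the saddle point, and the bromomethane has taken up charge at the transition state.

What is the barrier? For that figure, energies are gas-phase electronic energy, counted from the complex of both partners, where nothing else is named. The source of structures and energies is the neural network potential OrbMol v2. The step comes out with a barrier of 12.4 kcal/mol. A single starting conformer lies behind the barrier. The potential approximates ωB97M-V/def2-TZVPD.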